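`C[C:8](C)=[NH:5].C[C:3](N)=[O:4]`

Start with the bonds to be made and changed, which all run among C3, O4, C8 and N5 in this reaction: `C[C:8](C)=[NH:5].C[C:3](N)=[O:4]>>C[C:3]1(N)[O:4][C:8](C)(C)[NH:5]1`. This step is classed by the bonds that change in it: a carbon-nitrogen bond forms, a carbon-oxygen bond forms, a carbon-nitrogen double bond becomes a single bond and a carbon-oxygen double bond becomes a single bond; the other members are steps that start from two molecules, taken from a public data set and computed anew, that share this pattern. Of a structure only the changing bonds, and which of them have an atom in common, decide on membership; 9 non-hydrogen atoms is the largest member's size.

What do you have on the left? The first molecule is the imine of acetone: C8 carries two methyl groups and a double bond to N5, and N5 carries one hydrogen. The second is acetamide: C3 carries a methyl group, an amino group and a double bond to O4. Which atom finds which partner? The carbon of the amide, C3, takes the nitrogen of the imine, and the carbon of the imine, C8, takes the oxygen of the amide. You can write that as two new bonds: C3-N5 forms and O4-C8 forms. C3-O4 drops to a single bond, and C8-N5 drops to a single bond. At the saddle point the reacting atoms form a ring of four atoms. What is new in the product? It holds a ring of four atoms, in which the two carbons alternate with oxygen and nitrogen. C3 now bears its methyl and amino groups beside O4 and N5, and C8 bears its two methyl groups beside the same two atoms.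

Electronic energies in the gas phase, barriers from the separated molecules; both levels on geometries from B3LYP-D3(BJ)/def2-SVP. At M06-2X/def2-TZVP this step's barrier is 47.4 kcal/mol, at ωB97M-V/def2-TZVP 46.1 kcal/mol: a move by -1.3 kcal/mol. The 88 steps of its class computed alike show -1.5 kcal/mol in the median for that change, eight of ten between -2.3 kcal/mol and -0.9 kcal/mol: this step lies inside that span. In eight of ten or more of these steps the class's median, added to the barrier at M06-2X/def2-TZVP, gave the barrier at ωB97M-V/def2-TZVP to within 0.8 kcal/mol: on a next step of the class computed alike allow for that much. With nothing added this step's barriers at M06-2X/def2-TZVP and at ωB97M-V/def2-TZVP lie 1.3 kcal/mol apart; the class's median added gives a sum of 45.9 kcal/mol, 0.2 kcal/mol away: within the allowance. This step is itself among the 88 steps counted.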